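The forecaster in this case had the structures, the bonds that change, the level, the medium and the question asked. It had no number of the calculation, so every length and energy had to be reasoned toward from the drawing alone.

The reaction is drawn as `C[S@+:5]([CH2-:7])[CH2:4]/[CH:8]=[CH:1]/C>>C[S:5][CH2:7][C@H:1](C)[CH:8]=[CH2:4]`. The step drawn here, read from left to right, is a [2,3]-sigmatropic rearrangement of an allylic sulfonium or ammonium ylide.

On the left, S5 bears a methyl group, the carbon C7 and the allylic carbon C4, and the drawing places a positive charge on S5 and a negative charge on C7. C4 is joined to C8, and C8 is doubly bonded to C1, which carries a methyl group. On the right the drawing shows no formal charges. The bond C1-C7 forms and C4-S5 breaks, while C1-C8 drops to a single bond and C8-C4 rises to a double bond. The reacting atoms form a ring of five atoms at the transition state.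

The forecaster pictured C7 attacking C1 in one concerted event with the loss of C4-S5. The forecaster reasoned that the ylide was high in energy. It reasoned that a full carbon-carbon bond replacing a weak carbon-sulfur bond would make the step strongly exothermic. The forecaster judged the methyl group on C1 to have a small net effect on the barrier. The forecaster reasoned that the long carbon-sulfur bond and the soft ylide carbon would make the cyclic arrangement easy to reach, and it expected a low barrier. The forecaster reasoned that a strongly exothermic concerted shift should have a transition state resembling the reactant. The forecaster expected C4-S5 to be stretched only moderately and C1-C7 to be still long. The forecaster concluded that the transition state would be early.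

The height of the step is the natural place to begin. The level is ωB97M-V/def2-TZVP//B3LYP-D3(BJ)/def2-SVP in the gas phase and the energies are given in electronic energy, unless something else is named; a barrier is counted from the reactant at its lowest located minimum. On the geometries optimised at B3LYP-D3(BJ)/def2-SVP, the saddle point's and those of the minima on both sides, the barrier in electronic energy above the reactant at its lowest located minimum in the gas phase comes to 1.2 kcal/mol at B3LYP-D3(BJ)/def2-SVP, 2.9 kcal/mol at B3LYP-D3(BJ)/def2-TZVP, 4.0 kcal/mol at M06-2X/6-31G(d), 4.0 kcal/mol at ωB97X-D/def2-SVP and 6.0 kcal/mol at ωB97M-V/def2-TZVP. The blind forecast of 12.0 kcal/mol for the barrier in electronic energy above the reactant at its lowest located minimum at ωB97M-V/def2-TZVP//B3LYP-D3(BJ)/def2-SVP in the gas phase lies 6.0 kcal/mol over the calculated value.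

The continuum media come next. Going from the gas phase to a conductor-like polarizable continuum model of acetonitrile at B3LYP-D3(BJ)/def2-SVP, in electronic energy, raises the barrier, counted from the reactant at its lowest located minimum, by 1.3 kcal/mol. Going from the gas phase to the SMD (solvation model based on density) continuum model of acetonitrile at B3LYP-D3(BJ)/def2-SVP, in electronic energy, raises the barrier, counted from the reactant at its lowest located minimum, by 1.2 kcal/mol. Going from the gas phase to a conductor-like polarizable continuum model of toluene at B3LYP-D3(BJ)/def2-SVP, in electronic energy, moves the barrier, counted from the reactant at its lowest located minimum, by 0.7 kcal/mol, which counts as about the same. Going from the gas phase to the SMD (solvation model based on density) continuum model of toluene at B3LYP-D3(BJ)/def2-SVP, in electronic energy, moves the barrier, counted from the reactant at its lowest located minimum, by 0.3 kcal/mol, which counts as about the same.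

For the step as a whole, the calculation arrives at a reaction energy of -51.8 kcal/mol in electronic energy between the separate, relaxed molecules of the two sides at ωB97M-V/def2-TZVP//B3LYP-D3(BJ)/def2-SVP in the gas phase.

Attention now moves from energies to geometry, beginning with the carbon-sulfur bond that is lost in the step. The path starts with C4-S5 measuring 2.01 Å at the reactant end of the path, and the saddle point shows C4-S5 measuring 2.27 Å at the transition state. For the breaking bond, the forecast of 2.30 Å for C4-S5 is 0.03 Å longer than the calculated value and counts as a hit.

The new carbon-carbon bond is the other distance to read. The path ends with C1-C7 measuring 1.54 Å at the product end of the path, and the optimised saddle point has C1-C7 measuring 2.85 Å at the transition state. The forecast of 2.35 Å for C1-C7 is 0.50 Å shorter than the calculated value.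

Bond orders and charges describe the same structure in another way. By bond order is meant the Wiberg bond order in the IAO basis, by charge the IAO charge, at B3LYP-D3(BJ)/def2-SVP. The saddle point carries a C1-C7 bond order of 0.19 at the transition state and a C4-S5 bond order of 0.42. Beside them stand a C8-C4 bond order of 1.28, a C1-C8 bond order of 1.67 and a C7-S5 bond order of 1.36.

The two atoms that bear formal charges in the drawing can be followed along the path. S5 carries 0.69 e on S5 at the reactant end of the path and 0.57 e on S5 at the transition state. C7 carries -0.76 e on C7 at the reactant end of the path and -0.66 e on C7 at the transition state.

The remaining question concerns the distance each drawn bond has travelled. C1-C7 has covered 13% of the way to its product bond order, and C4-S5 has covered 33% of the way to its product bond order. At the transition state, C4-S5 is further along than C1-C7. On average the two forming and breaking bonds stand at 23% of their change in bond order at the transition state. As to the position of the saddle point along the path, the blind forecast that the transition state would be early holds: the saddle point is early.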